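Let us put the bonds to be made and broken on the board, reading them off the drawing: `c1csc([C:3]#[N+:2][O-:9])c1.Cl[CH:8]=[CH2:7]>>Cl[C@@H:8]1[C:3](c2cccs2)=[N:2][O:9][CH2:7]1`. Two bonds form, C3-C8 and O9-C7, and no drawn bond breaks. C8-C7 drops to a single bond, C3-N2 goes from triple to double as drawn, and O9 stays attached to N2. The thiophene ring stands on C3 and the chlorine on C8, so the new bond C3-C8 joins the two substituted carbons, while O9 meets the methylene end, C7. The product is a ring of five atoms, with the chlorine and the thiophene ring on neighbouring carbons.

The step drawn here, read from left to right, is a 1,3-dipolar cycloaddition of a nitrile oxide to an alkene. Partner A is `[O-:9][N+:2]#[C:3]c1cccs1`, which bears N2, C3 and O9, and partner B is `[CH2:7]=[CH:8]Cl`, which bears C7 and C8.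

Four things are open for us now. How far have the two new bonds come at the saddle point? Where do the bonds already present stand there? Does either partner hand electrons to the other? And what does it cost to bend each partner into shape?

We begin with the geometry. The optimised transition state has lengths of 2.19 Å for C3-C8 and 2.23 Å for O9-C7 at the transition state. For comparison, the ring in the product has a C3-C8 distance of 1.51 Å at the product end of the path and an O9-C7 distance of 1.44 Å.

Now we put those distances into terms of bonding. Bond orders are Wiberg bond orders in the IAO basis and charges are IAO charges, at B3LYP-D3(BJ)/def2-SVP. The saddle point has C3-C8 with a bond order of 0.31 at the transition state and O9-C7 with a bond order of 0.27. Among the bonds already present, the same structure has C3-N2 with a bond order of 2.02, C8-C7 with a bond order of 1.62 and O9-N2 with a bond order of 1.40. Where does that put the structure between the two ends? On average the two forming bonds stand at 30% of their change in bond order, and this is an early transition state.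

How many stages does the path have? The path has a single stage, and the saddle point has a single imaginary frequency of 453i cm-1.

Next we ask about the electrons. At the saddle point the calculation has a net charge of -0.02 e on partner A at the transition state and a net charge of 0.02 e on partner B at the transition state.

Then we come to the energies. Unless something else is named, an energy here is a free energy (low modes after Grimme, 1 M) at PBE0-D3(BJ)/def2-SVP on geometries from B3LYP-D3(BJ)/def2-SVP in the gas phase and a barrier is counted from the complex of the two partners. What does it take, in electronic energy, to bend each partner into shape, and what comes back once they interact? In the calculation, the 20.3 kcal/mol of electronic energy to distort partner A, the 5.7 kcal/mol of electronic energy to distort partner B and the electronic interaction energy of -15.8 kcal/mol between them add up to the barrier of 10.2 kcal/mol in electronic energy above the separated molecules at B3LYP-D3(BJ)/def2-SVP in the gas phase.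

How high is the step on the free-energy scale? The computed step has a barrier that comes to 18.5 kcal/mol in free energy (low modes after Grimme, 1 M) above the complex of the two partners at PBE0-D3(BJ)/def2-SVP//B3LYP-D3(BJ)/def2-SVP in the gas phase.

And where does the step end? On the far side of the saddle point we arrive at a reaction energy of -37.2 kcal/mol in free energy (low modes after Grimme, 1 M) between the minima at the two ends of the path at PBE0-D3(BJ)/def2-SVP//B3LYP-D3(BJ)/def2-SVP in the gas phase.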